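`[CH:2]#[N+:8][O-:9].c1coc([CH:7]=[S:3])n1`

You can spot the single change at once: take the hydrogen on C2 of `C#[N+][O-]` and put a bromine in its place, and you have `[O-][N+]#CBr`. Nothing else differs. Both molecules meet the same partner, `S=Cc1ncco1`. Write out the bromo reaction in full and keep the atom labels in view: `Br[C:2]#[N+:8][O-:9].c1coc([CH:7]=[S:3])n1>>Br[C:2]1=[N:8][O:9][C@@H:7](c2ncco2)[S:3]1`. The hydrogen member has the same atoms reacting, with a hydrogen on C2.

Where does the change sit? Read the drawing. C2 is the end of the chain C2, N8, O9, and C7 is the carbon double-bonded to S3. C2-S3 forms and O9-C7 forms, and the five atoms C2, S3, C7, O9 and N8 close into a ring of five atoms. S3-C7 drops to a single bond, and C2-N8 drops to a double bond. The bromine therefore stands directly on C2, an atom that gains a bond.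

That leaves you with some open questions. What does swapping the group do to the barrier? What happens at C2-S3 in the transition state, and what happens at O9-C7? Where does each step end?

Take the barrier first. Barriers are counted from the separated molecules; unless something else is named they are given in electronic energy, in the gas phase, at ωB97M-V/def2-TZVP//B3LYP-D3(BJ)/def2-SVP. Now compare the two members: from the hydrogen member to the bromo member the barrier in electronic energy above the separated molecules at ωB97M-V/def2-TZVP//B3LYP-D3(BJ)/def2-SVP in the gas phase goes down by 2.7 kcal/mol, from 5.2 kcal/mol to 2.5 kcal/mol.

Next, look inside each transition state. The bond orders are of Wiberg's kind, in the IAO basis and the charges are IAO charges, at B3LYP-D3(BJ)/def2-SVP. Where on the path does the saddle point sit? The transition state is early in both members. Now take C2-S3, the new bond at the carbon that carries the group: what share of its change in bond order has it made in each member? Then ask the same of O9-C7, the other new bond. And what charge sits on C2, O9, S3 and C7? In the calculation, the two members are about the same in the share of its change in bond order that C2-S3 has made, the share of its change in bond order that O9-C7 has made, the charge on C2, the charge on O9, the charge on S3 and the charge on C7, all at the transition state.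

What about the other end of the step, the closed ring with its group on C2? The two products are `C1=NO[C@@H](c2ncco2)S1` and `BrC1=NO[C@@H](c2ncco2)S1`. The reaction energy in electronic energy between the separate, relaxed molecules of the two sides at ωB97M-V/def2-TZVP//B3LYP-D3(BJ)/def2-SVP in the gas phase for the bromo member, -50.7 kcal/mol, is lower than that for the hydrogen member, -44.5 kcal/mol.

One comparison remains, and you can weigh for yourself how the effect depends on the method: the same two barriers, computed at the level of the geometries. The barrier in electronic energy above the separated molecules at B3LYP-D3(BJ)/def2-SVP in the gas phase for the bromo member, -1.7 kcal/mol, is lower than that for the hydrogen member, 1.2 kcal/mol.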